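Step as drawn: `Clc1c(cc(c(c1)C(=O)NC[N:8]1Cc2c([C@@H]1CC)cccc2)OC)N.[CH3:1][Br:9]>>CC[C@H]1c2ccccc2C[N@+:8]1(CNC(=O)c1cc(Cl)c(N)cc1OC)[CH3:1].[Br-:9]`. N8 is a tertiary amine nitrogen in a five-membered ring fused to a benzene ring. Its three neighbours are a ring methylene, the ring carbon that carries the ethyl group, and an exocyclic methylene joined to the amide nitrogen. C1 is a methyl carbon with Br9 as its one other substituent. On the right, N8 carries four carbons and a formal positive charge, and bromide stands alone with a negative charge. N8-C1 forms and C1-Br9 breaks. The change drawn is an SN2 attack on an alkyl halide by a tertiary amine.

How high is the barrier of this step? And what does that question mean: which kind of energy, counted from what?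

Convention for these notes: barriers count from the isolated molecules, as gas-phase electronic energy, save where noted. OrbMol v2 (a neural network potential) provided energies and coordinates. On that footing the saddle point stands at a barrier of 15.0 kcal/mol in electronic energy above the separate molecules. One initial conformer underlies the barrier.

Next, the kind of energy. Treating low modes after Grimme means that each vibration's entropy lies between that of a harmonic oscillator and that of a free rotor, the softer the vibration the closer to the rotor, while zero-point energy and enthalpy stay harmonic. The free-energy figure for this saddle point is a barrier of 28.8 kcal/mol in free energy (low modes treated after Grimme, at 298 K and 1 atm) above the separated molecules. Free energy instead of electronic energy lifts the barrier measured from the isolated molecules by 13.8 kcal/mol.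

Now the zero. With two partners, does the count begin at the separate molecules or at the minimum that the two form? Counted the other way, the electronic figure is a barrier of 21.7 kcal/mol in electronic energy above the two partners' complex. The electronic barrier is 6.7 kcal/mol higher from the two partners' complex than from the separate molecules. The free-energy figure on this zero is a barrier of 23.9 kcal/mol in free energy above the two partners' complex. The potential was built to copy ωB97M-V with def2-TZVPD.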